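Start with what is drawn. In `C/[N:1]=[N+:6](/C)[O-:5]` N1 carries one methyl group and is double-bonded to N6, N6 carries the other methyl group and the formal positive charge, and O5 is bonded to N6 and has the formal negative charge. In `CO[CH:4]=[CH2:2]` C4 carries the methoxy group and one hydrogen, and C2 is the methylene end of the double bond. So the three-atom unit has a methyl on each nitrogen, and the two-carbon unit has its only substituent on C4. The two ends of the three-atom unit, N1 and O5, must each bond to one carbon, with N6 staying between them in a new ring of five atoms.

There are two ways to join them. In one, N1-C2 forms and O5-C4 forms, with the substituted carbon ending up at oxygen, giving `CO[C@H:4]1[CH2:2][N:1](C)[N:6](C)[O:5]1`. In the other, N1-C4 forms and O5-C2 forms, with the substituted carbon ending up at nitrogen, giving `CO[C@@H:4]1[CH2:2][O:5][N:6](C)[N:1]1C`. Either way N1-N6 drops to a single bond, and the two carbons end up joined by a single bond. Each way comes in an endo and an exo form. That gives four paths: endo and exo substituted carbon at oxygen, endo and exo substituted carbon at nitrogen.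

The forecaster reasoned that O5 would be the nucleophilic end of the dipole and N1 the electrophilic end. It reasoned that the methoxy group would make C2 nucleophilic and C4 electrophilic. The forecaster expected that joining C2 to N1 and C4 to O5 would be the best match. The reversed joining should pair nucleophile with nucleophile, and it should also bring the methoxy-bearing carbon against the methyl-bearing N1. Both substituted carbon at nitrogen paths were expected to lie well above. The forecaster reasoned that an endo arrangement would bring the methoxy group close to the methyl groups of the dipole. The forecaster expected that exo would lie below endo within each joining, and that this split would count for less than the split between the two joinings.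

Unless something else is named, an energy here is an electronic energy at ωB97M-V/def2-TZVP on geometries from B3LYP-D3(BJ)/def2-SVP in the gas phase, and a barrier is counted from the separated molecules. The four barriers, then: the blind forecast that the barriers would rise in the order the exo substituted carbon at oxygen path, the endo substituted carbon at oxygen path, the exo substituted carbon at nitrogen path and the endo substituted carbon at nitrogen path does not hold: in rising order of the barrier in electronic energy above the separated molecules at ωB97M-V/def2-TZVP//B3LYP-D3(BJ)/def2-SVP in the gas phase: the exo substituted carbon at oxygen path, 26.8 kcal/mol; the endo substituted carbon at oxygen path, 28.5 kcal/mol; the endo substituted carbon at nitrogen path, 30.3 kcal/mol; the exo substituted carbon at nitrogen path, 33.3 kcal/mol.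

Next, the transition states. The bond orders are of Wiberg's kind, in the IAO basis and the charges are IAO charges, at B3LYP-D3(BJ)/def2-SVP. The transition state is central in all four paths. Now the new bonds, path by path. N1-C2 has covered 48% of the way to its product bond order at the transition state of the endo substituted carbon at oxygen path, and O5-C4 has covered 38% of the way to its product bond order. The exo partner has its own figures: N1-C2 has covered 49% of the way to its product bond order at the transition state of the exo substituted carbon at oxygen path, and O5-C4 has covered 37% of the way to its product bond order. Across on the other joining, N1-C4 has covered 44% of the way to its product bond order at the transition state of the exo substituted carbon at nitrogen path, and O5-C2 has covered 49% of the way to its product bond order. O5-C2 and N1-C4 are about equally far along at the transition state of the exo substituted carbon at nitrogen path. Its endo partner comes next: N1-C4 has covered 44% of the way to its product bond order at the transition state of the endo substituted carbon at nitrogen path, and O5-C2 has covered 47% of the way to its product bond order. At the transition state of the endo substituted carbon at nitrogen path, O5-C2 and N1-C4 are about equally far along.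

Within the substituted carbon at oxygen pair, the exo substituted carbon at oxygen path is favoured over the endo substituted carbon at oxygen path, of the paths computed. In the calculation, the barrier in electronic energy above the separated molecules at ωB97M-V/def2-TZVP//B3LYP-D3(BJ)/def2-SVP in the gas phase of the exo substituted carbon at oxygen path lies 1.7 kcal/mol below that of the endo substituted carbon at oxygen path. Set beside the other joining, the barrier in electronic energy above the separated molecules at ωB97M-V/def2-TZVP//B3LYP-D3(BJ)/def2-SVP in the gas phase of the exo substituted carbon at oxygen path lies 3.5 kcal/mol below that of the endo substituted carbon at nitrogen path. The exo form of that joining gives the remaining gap: the barrier in electronic energy above the separated molecules at ωB97M-V/def2-TZVP//B3LYP-D3(BJ)/def2-SVP in the gas phase of the exo substituted carbon at oxygen path lies 6.5 kcal/mol below that of the exo substituted carbon at nitrogen path.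

What differs at the transition states? In rising order of the charge on N1 at the transition state: the endo substituted carbon at nitrogen path, -0.25 e, and the exo substituted carbon at nitrogen path, -0.25 e, about the same; the endo substituted carbon at oxygen path, -0.20 e, and the exo substituted carbon at oxygen path, -0.20 e, about the same. The other end of the three-atom unit comes next: in rising order of the charge on O5 at the transition state: the exo substituted carbon at oxygen path, -0.46 e, and the endo substituted carbon at oxygen path, -0.45 e, about the same; the endo substituted carbon at nitrogen path, -0.38 e, and the exo substituted carbon at nitrogen path, -0.38 e, about the same. The carbons carry charges too, and the calculation has C2 with a charge of -0.31 e at the transition state of the endo substituted carbon at oxygen path and C4 with a charge of 0.12 e. On the other joining stand C2 with a charge of -0.23 e at the transition state of the exo substituted carbon at nitrogen path and C4 with a charge of 0.05 e.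

Now the reaction energies. In rising order of the reaction energy in electronic energy between the separate, relaxed molecules of the two sides at ωB97M-V/def2-TZVP//B3LYP-D3(BJ)/def2-SVP in the gas phase: the endo substituted carbon at oxygen path, -21.1 kcal/mol, and the exo substituted carbon at oxygen path, -21.1 kcal/mol, about the same; the endo substituted carbon at nitrogen path, -17.5 kcal/mol, and the exo substituted carbon at nitrogen path, -17.5 kcal/mol, about the same. Does the reaction energy go along with the barrier here? Among the four paths, in every pair that differs in both, the lower barrier in electronic energy above the separated molecules at ωB97M-V/def2-TZVP//B3LYP-D3(BJ)/def2-SVP in the gas phase goes with the lower reaction energy between the separate, relaxed molecules of the two sides; in two further pairs the barrier differs though the reaction energy does not.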